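`C1C[N+:3]([O-:2])=[CH:9]C1.C/[CH:4]=[CH:5]/C>>C[C@@H:4]1[C@H:9]2CCC[N:3]2[O:2][C@H:5]1C`

`C1C[N+:3]([O-:2])=[CH:9]C1.C/[CH:5]=[CH:4]/C=O>>C[C@H:5]1[O:2][N:3]2CCC[C@H:9]2[C@@H:4]1C=O`

One class holds both reactions shown: taken from left to right as drawn, either one is a 1,3-dipolar cycloaddition of a nitrone to an alkene.

Both members hold the same nitrone on the left-hand side: a five-membered ring of N3, C9 and three methylene carbons, with a positive formal charge on N3 and a negative one on the attached oxygen O2. Beside it stands an open-chain alkene with the double bond C4-C5 and a methyl group on C5. The right-hand side of each reaction is one uncharged bicyclic molecule, in which a new five-membered ring of O2, N3, C9, C4 and C5 shares the C9-N3 bond with the ring of the nitrone. This molecule has two bonds that the left-hand side lacks: C9-C4 forms and O2-C5 forms. C9-N3 drops to a single bond, C4-C5 drops to a single bond, and the formal charges on N3 and O2 are gone. The one group that is changed is the substituent on C4: the methyl member carries a methyl group there, the formyl member a formyl group. On each side this group stands directly on C4, an atom whose bonds change; on the right-hand side C4 is a member of the new ring, bonded to C9 and C5.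

Structures are not part of the comparison: reactants and products are those of B3LYP-D3(BJ)/def2-SVP, and so are the harmonic frequencies; a difference of 1.0 kcal/mol or less is too close to call; above that, the lower reaction energy is the more negative or less positive one; what is compared throughout is the reaction energy at B3LYP-D3(BJ)/def2-SVP in the gas phase; both reaction energies are defined alike: the difference between the separate, relaxed molecules of the two sides, with the left-hand side subtracted; the conditions behind a free energy are an ideal gas at 1 atm for each molecule, and 298.15 K; where two molecules become one, the free motion of two is traded for vibration in one, and the entropy so lost puts the reaction energy in free energy above the electronic one.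

The reaction energies in electronic energy are -29.7 kcal/mol (the methyl member) and -24.9 kcal/mol (the formyl member): the methyl member is lower in reaction energy by 4.8 kcal/mol.

In free energy the reaction energy of the methyl member is -12.2 kcal/mol and that of the formyl member -7.7 kcal/mol, so that the methyl member lies 4.5 kcal/mol lower.

The difference, the formyl member's reaction energy less the methyl member's, is what a formal exchange would cost or give: the formyl member's reaction forwards together with the methyl member's backwards.

As the kind of energy changes, the methyl member's reaction energy shifts by +17.5 kcal/mol, the formyl member's by +17.2 kcal/mol: the difference goes from +4.8 kcal/mol to +4.5 kcal/mol, a change of 0.3 kcal/mol.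

Within the class (542 counted pairs from 654 reactions), a pair's difference changes by a median of 0.5 kcal/mol, against 17.4 kcal/mol for a reaction energy alone, both as sizes; in eight pairs out of ten the change is 1.0 kcal/mol or less; ranking is possible in electronic energy for 389 pairs: in free energy the ranking comes out the same in 361, opposite in none, too close to call in 28; the pairs counted for the class include this pair.

Looking ahead to the next pair of this class, take the difference in free energy to be its value in electronic energy: within 1.0 kcal/mol of that value eight times out of ten; the ranking is kept in 361 of 389 ranked pairs; for a single reaction energy the median shift is 17.4 kcal/mol: at least twice a difference's 0.5 kcal/mol; the 1.0 kcal/mol reflects how the differences scatter, not how accurate the harmonic treatment is.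

For this pair the rule is off by 0.3 kcal/mol, a miss within the 1.0 kcal/mol that covers eight pairs in ten; the ranking is the same both times: the methyl member lies lower in electronic energy and in free energy.

How often such an estimate holds was counted on some computed cases of the class; for further cases it may hold less often.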